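`N#CC[N:9]=[N+:8]=[N-:4].C[C:1](CO)=[CH2:3]`

The azide `N#CC[N:9]=[N+:8]=[N-:4]` carries a cyanomethyl group on N9, and its other end, N4, is bare. It adds to an alkene with a bare methylene end at C3 and two carbon groups at C1. One of these is a methyl group in both reactions. The other is the position that varies: a hydroxymethyl group in `[CH2:3]=[C:1](C)CO` and a methyl group in `[CH2:3]=[C:1](C)C`. The change sits directly on C1, an atom that gains a bond, and the hydroxyl oxygen stands one carbon away from C1. N9-C1 and N4-C3 form, and the reacting atoms make up a ring of five atoms at the transition state.

From these structures the forecaster reasoned that the cyanomethyl group would pull electron density out of the azide, and that the filled pi orbital of the alkene would meet the empty orbital of the azide. Anything that weakened the alkene as a partner should then raise the barrier. The hydroxymethyl group would do so by induction. It expected that penalty to stay small with no conjugation to carry it. The forecaster argued that the hydroxyl hydrogen could also reach toward the nitrogen lone pairs of the approaching azide. That contact should be weak in the reactants and should become strong in the compact transition state. The forecaster concluded that the contact would outweigh the inductive penalty and give the hydroxymethyl member the lower barrier.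

Barriers are counted from the separated molecules; unless something else is named they are given in electronic energy, in the gas phase, at ωB97M-V/def2-TZVP//B3LYP-D3(BJ)/def2-SVP. As for the direction, the blind forecast that the hydroxymethyl member would have the lower barrier holds: the barrier in electronic energy above the separated molecules at ωB97M-V/def2-TZVP//B3LYP-D3(BJ)/def2-SVP in the gas phase for the hydroxymethyl member, 17.1 kcal/mol, is lower than that for the methyl member, 18.9 kcal/mol. In the calculation, the barrier in electronic energy above the separated molecules at ωB97M-V/def2-TZVP//B3LYP-D3(BJ)/def2-SVP in the gas phase of the hydroxymethyl member lies 1.8 kcal/mol below that of the methyl member. The size of the effect comes next: the blind forecast of 1.5 kcal/mol for the gap by which the hydroxymethyl member would lie below the other, both barriers taken in electronic energy above the separated molecules at ωB97M-V/def2-TZVP//B3LYP-D3(BJ)/def2-SVP in the gas phase, came out 0.3 kcal/mol too small, which counts as a hit.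

Now the transition states. Bond orders are Wiberg bond orders in the IAO basis and charges are IAO charges, at B3LYP-D3(BJ)/def2-SVP. The transition state is early in both members. The hydroxymethyl group stands on C1. The bond to ask about next is N9-C1, then N4-C3. For these two bonds, and for N4 and C3, the two members are about the same in the share of its change in bond order that N9-C1 has made, the share of its change in bond order that N4-C3 has made, the charge on N4 and the charge on C3, all at the transition state. The charges at the two atoms of N9-C1 remain. On the carbon, the charge on C1 at the transition state of the methyl member, 0.09 e, is more positive than that at the transition state of the hydroxymethyl member, 0.06 e. The nitrogen end of that bond shows -0.25 e on N9 at the transition state of the methyl member and -0.23 e on N9 at the transition state of the hydroxymethyl member.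

The step ends in the closed rings `CC1(C)CN=NN1CC#N` and `C[C@@]1(CO)CN=NN1CC#N`, and the reaction energy in electronic energy between the separate, relaxed molecules of the two sides at ωB97M-V/def2-TZVP//B3LYP-D3(BJ)/def2-SVP in the gas phase for the methyl member, -32.7 kcal/mol, is higher than that for the hydroxymethyl member, -35.6 kcal/mol. A second pair of barriers closes the comparison: the barrier in electronic energy above the separated molecules at B3LYP-D3(BJ)/def2-SVP in the gas phase for the hydroxymethyl member, 9.8 kcal/mol, is lower than that for the methyl member, 12.2 kcal/mol.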